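A: Read the reactant `C[CH2:4][CH:3](C)[CH2:6][O:2][N:1]=[CH2:9]` as drawn. C3 bears a methyl group, the ethyl carbon C4 and the methylene C6. C6 is bonded to O2, O2 to N1, and N1 is doubly bonded to the methylene C9.

B: And the product side?

A: Two molecules, `C[CH:3]=[CH2:6]` and `C[CH2:4][N+:1]([O-:2])=[CH2:9]`. C4-N1 forms, C3-C4 breaks and C6-O2 breaks. C3-C6 rises to a double bond. In the second product N1 has a formal positive charge and O2 a formal negative one.

B: So N1, O2, C6, C3 and C4 are the reacting atoms, a ring of five at the saddle point. What did the blind forecast make of it?

A: The forecaster reasoned that handing a saturated carbon between two partners should be costly, since that carbon would have to be partly bonded to both in a bent arrangement. It thought the methyl group on C3 would help the developing double bond somewhat. It reasoned that only some conjugation would be gained while three bonds reorganise, so that the barrier should come out high.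

B: And the geometry?

A: The forecaster expected C6-O2 to be largely broken, because it mistakenly thought an alkoxy oxygen should depart readily; alkoxy groups are ordinarily poor leaving groups, and O2 here belongs to an oxime ether. The forecaster pictured C4 as only weakly attached to N1, so the new bond should be long. By change in bond order it expected C6-O2 to be further along than C4-N1.

The RGD1 data set reports no path followed from this saddle point at a DFT level; it assigned the saddle point to this reaction with a trained classifier. The saddle point and the energies are the set's: electronic energies at B3LYP-D3/TZVP in the gas phase, each side as the set optimised it, each molecule on its own. Ours, at B3LYP-D3(BJ)/def2-SVP on the set's geometries, are the bond orders (Wiberg, IAO basis) and the IAO charges.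

B: How long are the three bonds in the optimised saddle point?

A: It has 2.41 Å for C4-N1 and 2.38 Å for C3-C4 and 2.14 Å for C6-O2 at the transition state.

B: Set that beside the forecast.

A: For the new bond to nitrogen, the forecast of 2.15 Å for C4-N1 came out 0.26 Å too short. The forecast of 2.05 Å for C6-O2 came out 0.09 Å too short, which counts as a hit.

B: How far has each bond come?

A: By bond order, C4-N1 has made 27% of its change in bond order, and C3-C4 has made 60% of its change in bond order. For the third, C6-O2 has made 67% of its change in bond order.

B: The comparison of the oxygen bond with the nitrogen bond?

A: On those two bonds: the forecast that C6-O2 would be further along than C4-N1 at the transition state holds: at the transition state, C6-O2 is further along than C4-N1; by the shares of their change, 67% for C6-O2 and 27% for C4-N1.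

B: Where does that place the saddle point between the two sides?

A: Averaged, the three forming and breaking bonds have made 51% of their change in bond order on average, and this is a central transition state. The alkene bond shows a bond order of 1.53 for C3-C6 at the transition state.

B: Now the energies. How high is the climb?

A: The data set has a barrier above the reactant that comes to 93.3 kcal/mol. As for the height, the blind forecast of 52.0 kcal/mol for the barrier came out 41.3 kcal/mol too low.

B: And the two sides against each other?

A: The step has a reaction energy that comes to 22.9 kcal/mol.

B: Then the way back?

A: It faces a reverse barrier above the separate products that comes to 70.4 kcal/mol.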